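`O=[c:3]1[o:2][n:6][c:8]([CH:5]2CC2)[o:1]1`

Which bonds change in the reaction below, between which labelled atoms, and how high is its barrier?

A cyclopropyl group sits on C8, joined through its ring carbon C5, which bears one hydrogen and two methylene neighbours. C8 also bears N6 and O1. Next to O1 stands C3, the carbonyl carbon, whose double-bonded oxygen carries no label. C3 is further bonded to O2, and O2 is bonded to N6. The reaction as drawn is `O=[c:3]1[o:2][n:6][c:8]([CH:5]2CC2)[o:1]1>>O=[C:3]=[O:2].C1C[CH:5]1[N:6]=[C:8]=[O:1]`. The step drawn here, read from left to right, is a loss of carbon dioxide from a dioxazolone to an isocyanate (the Lossen type).

The reactant is a five-membered ring of two carbons, two oxygens and one nitrogen, with a three-membered carbon ring as its substituent. No atom in it carries a formal charge, and one molecule gives two.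

Three bonds break in this step. N6-O2 breaks, and C3-O1 breaks. These two breaks part the ring into two fragments: C3 and O2 with the carbonyl oxygen on one side, and N6, C8 and O1 with the cyclopropyl group on the other. C5-C8 breaks as well, and C5-N6 forms, which moves the cyclopropyl group from carbon to nitrogen. Its three-membered ring stays intact, and the hydrogen on C5 stays in place. O2-C3 rises to a double bond, and C8-O1 rises to a double bond. C8-N6 is drawn as a double bond on both sides of the arrow.

The products are `O=[C:3]=[O:2]`, in which C3 bears two double bonds to oxygen, and `[O:1]=[C:8]=[N:6][CH:5]1CC1`, in which N6 bears the cyclopropyl group and C8 bears two double bonds, to N6 and O1.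

B3LYP-D3(BJ)/def2-SVP for energies, geometries and harmonic frequencies alike, an ideal gas at 298.15 K and 1 atm; in this class one molecule passes through the saddle point, and barriers count from the reactant at its lowest located minimum. The Gibbs free energy of activation is the electronic barrier plus the changes in zero-point energy and thermal enthalpy, plus the entropy term, which is minus the temperature times the change in entropy. This reaction's barrier: 42.0 kcal/mol in electronic energy, 37.6 kcal/mol in free energy; the correction is -4.4 kcal/mol. One molecule keeps its translation and nearly all its rotation: the entropy term alone comes to -1.8 kcal/mol. 233 reactions of the class are counted: their median correction is -4.2 kcal/mol, and four of five run from -4.8 kcal/mol to -3.7 kcal/mol; here it lies inside that range. Among these reactions a correction of -4.2 kcal/mol brought the electronic barrier to the one in free energy, within a margin of 0.6 kcal/mol, in at least four cases in five. 42.0 kcal/mol less 4.2 kcal/mol leaves 37.8 kcal/mol; computed: 37.6 kcal/mol; the gap, 0.2 kcal/mol, lies inside the margin.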